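The forecaster thought first of a small dipole meeting the ring double bond of a lactone. The drawn structures give the frame for that thought. In `C=CC[N+:3](=[CH2:4])[O-:7]` the nitrogen N3 bears an allyl group, a formal positive charge and a double bond to the methylene carbon C4, while O7 carries the formal negative charge. In `O=C1OC[CH:9]=[CH:1]1` the carbons C1 and C9 share the double bond of a five-membered lactone ring; C1 is joined to the carbonyl carbon, and C9 to the ring methylene next to the ring oxygen. The whole change is `C=CC[N+:3](=[CH2:4])[O-:7].O=C1OC[CH:9]=[CH:1]1>>C=CC[N:3]1[CH2:4][C@@H:1]2C(=O)OC[C@@H:9]2[O:7]1`.

Which bonds have to change? C4-C1 forms and O7-C9 forms, so a new five-membered ring is fused onto the lactone. C4-N3 drops to a single bond, and C1-C9 drops to a single bond. For the naming that follows, partner A is `C=CC[N+:3](=[CH2:4])[O-:7]`, which bears N3, C4 and O7, and partner B is `O=C1[CH:1]=[CH:9]CO1`, which bears C1 and C9.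

How high did the barrier seem from the structures alone? The forecaster reasoned that a dipole with an unsubstituted methylene end should be reactive. It reasoned that the ester carbonyl next to the double bond should make the alkene reactive as well. A barrier of middling height was therefore expected for the gas phase.

What of the two new bonds at the saddle point? The forecaster expected the carbon-carbon bond to run ahead of the carbon-oxygen bond. C4-C1 should then be the shorter of the two contacts, and O7-C9 should be the longer. The forecaster pictured both bonds as still stretched against the product, and the transition state was guessed to be early.

Now the calculation, beginning with the geometry. The reacting atoms form a ring of five at an endo saddle point, which has a single imaginary frequency of 421i cm-1. The optimised structure shows C4-C1 measuring 2.15 Å at the transition state. On that carbon-carbon distance, the forecast of 2.20 Å for C4-C1 came out 0.05 Å too long, which counts as a hit.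

The second contact is the one from the dipole's oxygen to the lactone ring. Here the saddle point has O7-C9 measuring 1.99 Å. The forecast of 2.38 Å for O7-C9 came out 0.39 Å too long. The guess that C4-C1 would be the shorter of the two contacts does not hold. For scale, the finished ring shows C4-C1 measuring 1.54 Å at the product end of the path and O7-C9 measuring 1.44 Å.

How far along are the bonds when the lengths are turned into bond orders? A word on the measure comes in at this point: the bond orders are of Wiberg's kind, in the IAO basis and the charges are IAO charges, at B3LYP-D3(BJ)/def2-SVP. By that measure the bond order of C4-C1 at the transition state, 0.39, and that of O7-C9, 0.43, are about the same. Counted as progress, C4-C1 stands at 40% of its change in bond order at the transition state, and O7-C9 stands at 44% of its change in bond order. The calculation also yields a synchronicity of 0.95 at the transition state, and along the path O7-C9 and C4-C1 change together. Among the bonds of the old framework one finds C4-N3 with a bond order of 1.39 at the transition state, C1-C9 with a bond order of 1.39 and N3-O7 with a bond order of 1.18.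

Where, then, does the saddle point lie between the two ends? The average answers: the two forming bonds have made 42% of their change in bond order on average. As to its place on the path, the blind forecast that the transition state would be early does not hold: the saddle point is central.

What does it cost to bring the two molecules into that shape? Energies need their convention stated: unless something else is named, an energy here is an electronic energy at B3LYP-D3(BJ)/def2-TZVP on geometries from B3LYP-D3(BJ)/def2-SVP in the gas phase, and a barrier is counted from the separated molecules. Bending the molecules into their saddle-point geometries has a price on both sides, and the electronic distortion energy of partner A at B3LYP-D3(BJ)/def2-SVP in the gas phase, 16.5 kcal/mol, is larger than that of partner B, 11.9 kcal/mol. Against this stands an electronic interaction energy of -27.1 kcal/mol between the two distorted partners at the transition state at B3LYP-D3(BJ)/def2-SVP in the gas phase. On the geometry level itself these pieces belong to a 1.4 kcal/mol barrier in electronic energy above the separated molecules at B3LYP-D3(BJ)/def2-SVP in the gas phase.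

What lies beyond the saddle point? For the bicyclic product `C=CCN1C[C@@H]2C(=O)OC[C@@H]2O1` the computed result is a reaction energy of -23.7 kcal/mol in electronic energy between the separate, relaxed molecules of the two sides at B3LYP-D3(BJ)/def2-TZVP//B3LYP-D3(BJ)/def2-SVP in the gas phase.

That leaves the height of the climb. With the larger basis the saddle point stands for a 7.9 kcal/mol barrier in electronic energy above the separated molecules at B3LYP-D3(BJ)/def2-TZVP//B3LYP-D3(BJ)/def2-SVP in the gas phase. Regarding this height, the blind forecast of 11.5 kcal/mol for the barrier in electronic energy above the separated molecules at B3LYP-D3(BJ)/def2-TZVP//B3LYP-D3(BJ)/def2-SVP in the gas phase came out 3.6 kcal/mol too high. With the geometries unchanged, a better level, ωB97M-V/def2-TZVP, gives this step a barrier of 7.2 kcal/mol and a reaction energy of -34.4 kcal/mol.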